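Question: when `C[N-:6][N+:5]#[C:4]C(F)(F)F` adds to `C[C:9]#[CH:2]`, which of the two orientations has which barrier, and in what do the two transition states differ?

Start with what the two paths share. Both begin from one pair of molecules. One is a three-atom unit C4, N5, N6, with the trifluoromethyl group on C4 and a methyl group on N6. The other is an alkyne whose carbons are C9, bearing a methyl group, and C2, bearing a hydrogen. In either orientation two new bonds close a ring, one at C4 and one at N6, and the reacting atoms form a ring of five atoms at the transition state. The products are isomers that contain a five-membered ring with two adjacent nitrogen atoms.

The fork lies in which alkyne carbon meets which end. On the substituted carbon at carbon path, `C[N-:6][N+:5]#[C:4]C(F)(F)F.C[C:9]#[CH:2]>>C[n:6]1[n:5][c:4](C(F)(F)F)[c:9](C)[cH:2]1`, C4-C9 forms and N6-C2 forms, giving `Cc1cn(C)nc1C(F)(F)F`. On the substituted carbon at nitrogen path, `C[N-:6][N+:5]#[C:4]C(F)(F)F.C[C:9]#[CH:2]>>C[n:6]1[n:5][c:4](C(F)(F)F)[cH:2][c:9]1C`, C4-C2 forms and N6-C9 forms, giving `Cc1cc(C(F)(F)F)nn1C`. Three things are open. How far have the new bonds come at each saddle point? How evenly do the bonds change? How high is each barrier from the common starting point?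

For the bonds a convention is needed: bond orders are Wiberg bond orders in the IAO basis, at B3LYP-D3(BJ)/def2-SVP. Take the substituted carbon at carbon path. There C4-C9 has made 17% of its change in bond order at the transition state of the substituted carbon at carbon path, and N6-C2 has made 15% of its change in bond order. Set against each other, C4-C9 and N6-C2 are about equally far along at the transition state of the substituted carbon at carbon path. The same saddle point shows a synchronicity of 0.93 at the transition state of the substituted carbon at carbon path.

Now the substituted carbon at nitrogen path. Here C4-C2 has made 17% of its change in bond order at the transition state of the substituted carbon at nitrogen path, while N6-C9 has made 11% of its change in bond order. This saddle point shows a synchronicity of 0.77 at the transition state of the substituted carbon at nitrogen path.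

Where on the way from reactants to products do the saddle points lie? By the computed bond orders, the transition state is early in both paths.

Next the energies, with their convention: what follows is electronic energy at ωB97M-V/def2-TZVP on geometries from B3LYP-D3(BJ)/def2-SVP in the gas phase wherever nothing else is named, with each barrier counted from the separated molecules. How high are the two barriers? In the calculation, from the substituted carbon at carbon path to the substituted carbon at nitrogen path the barrier in electronic energy above the separated molecules at ωB97M-V/def2-TZVP//B3LYP-D3(BJ)/def2-SVP in the gas phase goes down by 1.1 kcal/mol, from 9.8 kcal/mol to 8.7 kcal/mol. As the verdict, the substituted carbon at nitrogen path is favoured over the substituted carbon at carbon path, of the paths computed.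

What is released on reaching each isomer? For the products, the reaction energy in electronic energy between the separate, relaxed molecules of the two sides at ωB97M-V/def2-TZVP//B3LYP-D3(BJ)/def2-SVP in the gas phase on the substituted carbon at carbon path, -116.1 kcal/mol, is higher than that on the substituted carbon at nitrogen path, -117.9 kcal/mol.

What sets the two transition states apart? On the mean progress of the new bonds, the mean share of their change in bond order that the two forming bonds have made at the transition state of the substituted carbon at carbon path, 16%, and that at the transition state of the substituted carbon at nitrogen path, 14%, are about the same. On the evenness of the bond changes, the synchronicity at the transition state of the substituted carbon at nitrogen path, 0.77, is smaller than that at the transition state of the substituted carbon at carbon path, 0.93.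

How does the comparison of barriers look at the level of the geometries themselves? There the barrier in electronic energy above the separated molecules at B3LYP-D3(BJ)/def2-SVP in the gas phase on the substituted carbon at nitrogen path, 3.9 kcal/mol, is lower than that on the substituted carbon at carbon path, 5.0 kcal/mol.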